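The frontier orbital energies of the two reacting molecules open this analysis, and here partner A is `[CH:3]#[C:4]C`, which bears C3 and C4, and partner B is `FC(F)O[BH:9]OC(F)F`, which bears H9 and B9. The calculation places the HOMO of partner A at -7.3 eV at B3LYP-D3(BJ)/def2-SVP and the LUMO of partner A at 1.3 eV at B3LYP-D3(BJ)/def2-SVP. Partner B has the HOMO of partner B at -9.6 eV at B3LYP-D3(BJ)/def2-SVP and the LUMO of partner B at -0.3 eV at B3LYP-D3(BJ)/def2-SVP.

The reaction as drawn is `C[C:4]#[CH:3].FC(F)O[BH:9]OC(F)F>>C[C:4](=[CH2:3])[B:9](OC(F)F)OC(F)F`. As drawn, from left to right, this step is a hydroboration of an alkyne by a free monomeric borane, boron and hydrogen adding to one side over four centres. In partner A, C3 is the terminal alkyne carbon and bears a hydrogen, while C4 bears the methyl group. In partner B, B9 bears H9 and two difluoromethoxy groups, each attached through oxygen. Two bonds form, C4-B9 and C3-H9, and one breaks, B9-H9. The drawing places boron on C4, the carbon with the methyl group, and the former H9 on C3. C3 and C4 are joined by a triple bond in partner A and by a double bond in the product.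

Three questions are open. Which partner gives up charge, how far has each bond come at the transition state, and in what sequence do the bonds change? The two pairings of occupied and empty orbital bear on the direction of charge flow: the gap from the HOMO of partner B to the LUMO of partner A at B3LYP-D3(BJ)/def2-SVP, 10.9 eV, is larger than the gap from the HOMO of partner A to the LUMO of partner B at B3LYP-D3(BJ)/def2-SVP, 7.1 eV. Bond orders are Wiberg bond orders in the IAO basis and charges are IAO charges, at B3LYP-D3(BJ)/def2-SVP. At the saddle point, partner A has given up 0.28 e of charge at the transition state.

The optimised transition state has lengths of 1.74 Å for C4-B9 and 1.73 Å for C3-H9 and 1.25 Å for B9-H9 at the transition state. The ends of the path supply the references: B9-H9 at 1.20 Å at the reactant end of the path, C4-B9 at 1.56 Å at the product end of the path and C3-H9 at 1.09 Å. The saddle point has a single imaginary frequency of 490i cm-1, and C3-H9 makes up 80% of the stretching of the three forming and breaking bonds in the imaginary mode.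

How far has each bond come? C4-B9 has made 56% of its change in bond order at the transition state, and C3-H9 has made 17% of its change in bond order. B9-H9 has made 25% of its change in bond order. Across the three, on average the three forming and breaking bonds stand at 33% of their change in bond order, and this is an early transition state. As for the sequence, along the path C4-B9 changes before C3-H9, and along the path the bonds change in one stage.

How high is the climb, and where does the step end? Energies are given in electronic energy at ωB97X-D/def2-SVP//B3LYP-D3(BJ)/def2-SVP in the gas phase and a barrier is counted from the complex of the two partners, unless something else is named. The calculation finds a barrier of 19.8 kcal/mol at ωB97X-D/def2-SVP//B3LYP-D3(BJ)/def2-SVP in the gas phase, in electronic energy, above the complex of the two partners. For the whole step, the path has a -45.6 kcal/mol reaction energy at ωB97X-D/def2-SVP//B3LYP-D3(BJ)/def2-SVP in the gas phase, in electronic energy, between the minima at the two ends of the path.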